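`CC(C)/[CH:3]=[S+:4]/[O-:1].C/[CH:2]=[CH:5]\c1ccco1`

Five atoms make up the ring in which the bonds change, C3, S4 and O1 on one side and C2 and C5 on the other: `CC(C)/[CH:3]=[S+:4]/[O-:1].C/[CH:2]=[CH:5]\c1ccco1>>CC(C)[C@@H:3]1[S:4][O:1][C@H:5](c2ccco2)[C@@H:2]1C`. The step drawn here, read from left to right, is a 1,3-dipolar cycloaddition of a sulfine (a thiocarbonyl oxide) to an alkene. On the left, sulfur carries a formal positive charge and oxygen a formal negative charge. C3 bears the isopropyl group, C2 the methyl group and C5 the furan ring. Two bonds form, C3-C2 and O1-C5. C3-S4 drops to a single bond, and C2-C5 drops to a single bond. The drawn product is a neutral ring in which sulfur and oxygen are neighbours. The transition state of this path is endo, with the methyl group as the reference group.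

What remains open is how high this step stands, and which figure is to carry that name. Does the answer change with the kind of energy? Does it change with the point from which the count starts?

A convention comes first: unless something else is named, an energy here is an electronic energy at ωB97M-V/def2-TZVP on geometries from B3LYP-D3(BJ)/def2-SVP in the gas phase, and a barrier is counted from the separated molecules. The starting figure for the step is a barrier of 20.9 kcal/mol in electronic energy above the separated molecules at ωB97M-V/def2-TZVP//B3LYP-D3(BJ)/def2-SVP in the gas phase. With zero-point energy included, the step has a barrier of 22.3 kcal/mol in electronic energy with zero-point energy above the separated molecules at ωB97M-V/def2-TZVP//B3LYP-D3(BJ)/def2-SVP in the gas phase. In enthalpy, the calculation yields a barrier of 21.6 kcal/mol in enthalpy above the separated molecules at ωB97M-V/def2-TZVP//B3LYP-D3(BJ)/def2-SVP in the gas phase.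

What enters the rate of a step is the activation quantity of the next figures: the difference between the transition state and the state from which the count starts, with temperature taken into both. The harmonic treatment places the step at a barrier of 36.0 kcal/mol in free energy (harmonic, 1 atm) above the separated molecules at ωB97M-V/def2-TZVP//B3LYP-D3(BJ)/def2-SVP in the gas phase. With the low modes treated after Grimme, the step has a barrier of 36.7 kcal/mol in free energy (low modes after Grimme, 1 atm) above the separated molecules at ωB97M-V/def2-TZVP//B3LYP-D3(BJ)/def2-SVP in the gas phase. The final choice is the standard state, and with that moved as well the figure is a barrier of 34.8 kcal/mol in free energy (low modes after Grimme, 1 M) above the separated molecules at ωB97M-V/def2-TZVP//B3LYP-D3(BJ)/def2-SVP in the gas phase.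

From where is the barrier counted? Two partners offer two zeros, and one has served so far. The other gives the step a barrier of 28.1 kcal/mol in electronic energy above the complex of the two partners at ωB97M-V/def2-TZVP//B3LYP-D3(BJ)/def2-SVP in the gas phase. And how far apart do the two zeros lie? Counted from the complex of the two partners the barrier in electronic energy at B3LYP-D3(BJ)/def2-SVP in the gas phase is 10.1 kcal/mol higher than counted from the separated molecules. One caution: in a basis of this size each partner borrows the other's basis functions once the two are close, which lowers the complex and the transition state by a few kcal/mol against the separated molecules (basis-set superposition).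

The path has a reaction energy in electronic energy between the minima at the two ends of the path at B3LYP-D3(BJ)/def2-SVP in the gas phase that comes to -25.1 kcal/mol. The step also has a reaction energy in electronic energy between the minima at the two ends of the path at ωB97M-V/def2-TZVP//B3LYP-D3(BJ)/def2-SVP in the gas phase that comes to -22.8 kcal/mol.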